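`C[Si](C)(C)/[CH:7]=[CH:4]\[CH2:1][O:2][CH:9]=[CH2:5]`

What stays the same in both reactions is the chain and what happens to it. O2 carries a vinyl unit, C9 double-bonded to C5, and on its other side O2 is tied to C1, then to C4, which is double-bonded to C7. C5 and C7 are the two ends of this chain, and joining them closes a ring through C5, C9, O2, C1, C4 and C7. The bonds to track: C5-C7 forms and O2-C1 breaks. C9-O2 rises to a double bond and C1-C4 rises to a double bond, while C5-C9 drops to a single bond and C4-C7 drops to a single bond. The product has an aldehyde end at C9, and C7 becomes a branch point.

What varies is one group on C7: trimethylsilyl in `C[Si](C)(C)/[CH:7]=[CH:4]\[CH2:1][O:2][CH:9]=[CH2:5]`, chloro in `Cl/[CH:7]=[CH:4]\[CH2:1][O:2][CH:9]=[CH2:5]`. Nothing else differs between the two molecules. The change sits directly on an atom that gains a bond: C7 is one end of C5-C7, and the group stays on C7 through the step.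

Open questions for later me. How high is the barrier with each group? How far has each of the two bonds come at the transition state, and does the group on C7 alter that? Where does each step end?

Energy convention for these notes: energies are given in electronic energy at ωB97M-V/def2-TZVP//B3LYP-D3(BJ)/def2-SVP in the gas phase, unless something else is named, and a barrier is counted from the reactant at its lowest located minimum. Swapping the group, from the trimethylsilyl member to the chloro member the barrier in electronic energy above the reactant at its lowest located minimum at ωB97M-V/def2-TZVP//B3LYP-D3(BJ)/def2-SVP in the gas phase goes up by 3.5 kcal/mol, from 38.3 kcal/mol to 41.8 kcal/mol.

Now the transition states. In each member the reacting atoms form a ring of six atoms there, in a boat. For how far each bond has come, bond orders are Wiberg bond orders in the IAO basis, at B3LYP-D3(BJ)/def2-SVP. The bond to look at is C5-C7, at the carbon that carries the group, and then O2-C1, whose carbon C1 is two bonds from C7. Side by side, the two members are about the same in the mean share of their change in bond order that the two forming and breaking bonds have made, the share of its change in bond order that C5-C7 has made, the share of its change in bond order that O2-C1 has made and the synchronicity, all at the transition state. Within each member, at the transition state of the trimethylsilyl member, C5-C7 is less advanced than O2-C1, and at the transition state of the chloro member, C5-C7 is less advanced than O2-C1. As for its place on the path, the transition state is central in both members.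

At the product end, the reaction energy in electronic energy between the separate, relaxed molecules of the two sides at ωB97M-V/def2-TZVP//B3LYP-D3(BJ)/def2-SVP in the gas phase for the chloro member, -16.1 kcal/mol, is higher than that for the trimethylsilyl member, -17.7 kcal/mol.

Finally, the geometry level's barriers side by side: the barrier in electronic energy above the reactant at its lowest located minimum at B3LYP-D3(BJ)/def2-SVP in the gas phase for the chloro member, 35.3 kcal/mol, is higher than that for the trimethylsilyl member, 31.6 kcal/mol.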